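`C[C:1](=[O:6])[N-:5][N+:7]#[C:9]c1ccoc1`

Bonds C9-O6, N5-C1, C9-N7 and C1-O6 are the ones at stake in `C[C:1](=[O:6])[N-:5][N+:7]#[C:9]c1ccoc1>>C[c:1]1[o:6][c:9](-c2ccoc2)[n:7][n:5]1`.

The step drawn here, read from left to right, is a ring closure of an N-acyl nitrile imine to a 1,3,4-oxadiazole.

What is the reactant? Apart from its furan ring, it is an open chain with a negative and a positive formal charge on two neighbouring nitrogens. N5 bears the negative charge and is bonded to C1, a carbonyl carbon that has a double bond to O6 and also carries a methyl group. N7 bears the positive charge and is triply bonded to C9. C9 carries the furan ring, attached through a carbon that is not adjacent to the furan oxygen.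

Which atoms have to meet? The chain runs O6, C1, N5, N7, C9, with O6 and C9 at its two ends. C9-O6 is the one bond that forms, and it closes a ring. No bond breaks, and no hydrogen moves.

What becomes of the other three bonds? With the product drawn in its Kekulé form, C1-O6 drops to a single bond and N5-C1 rises to a double bond. C9-N7, a triple bond in the reactant, is a double bond in the product. The bond between the two nitrogens is drawn single on both sides.

What is new in the product? It holds a five-membered ring of C1, O6, C9, N7 and N5, and it carries no formal charge. C1 now bears the methyl group, and C9 bears the furan ring.

Gas phase, electronic energies, barriers from the reactant at its lowest located minimum; the geometries come from B3LYP-D3(BJ)/def2-SVP. From M06-2X/def2-TZVP to ωB97M-V/def2-TZVP this step's barrier goes from 7.4 kcal/mol to 4.1 kcal/mol: by -3.3 kcal/mol. Eight of ten of the 97 steps of its class computed alike show a move between -3.4 kcal/mol and -3.1 kcal/mol, with a median of -3.2 kcal/mol: this step lies inside that span. Add the class's median to a barrier at M06-2X/def2-TZVP: in eight of ten or more of these steps the sum lay within 0.2 kcal/mol of the barrier at ωB97M-V/def2-TZVP; on a next step of the class allow for as much. For this step too the sum came within the allowance: 4.2 kcal/mol, 0.1 kcal/mol from its barrier at ωB97M-V/def2-TZVP; without the median added the miss is 3.3 kcal/mol; this step is itself among the 97 steps counted.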